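In `C1CC1[C:6](C1CC1)=[O+:7][O-:1].CC[OH:8]>>CC[O:8][C:6](C1CC1)(C1CC1)[O:7][OH:1]`, how far has each bond come at the top of the climb, and how high is that top?

The step drawn here, read from left to right, is an addition of the O-H bond of a single water or alcohol molecule across a carbonyl oxide, computed in the gas phase. Partner A is `[O-:1][O+:7]=[C:6](C1CC1)C1CC1`, which bears O1, C6 and O7, and partner B is `CC[OH:8]`, which bears H8 and O8.

Partner A carries two three-membered carbon rings. Both rings stand on C6, which is double bonded to O7. O7 bears a formal plus charge, and O1, at the end of the chain, bears a formal minus charge. Partner B has an ethyl group on O8, and that group stays on O8 from start to finish. Reading the two sides of the arrow, C6-O8 forms and O1-H8 forms, while O8-H8 breaks. C6-O7 drops to a single bond. In the product C6 holds four single bonds, to O7, to O8 and to one carbon of each ring. O1 now carries the former H8, and the formal charges are gone.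

That leaves plain questions. Is there any stopping point on the way from one end to the other? And does the hydrogen travel across while O8 is still some way from C6?

Along the path the bonds change in one stage. At the saddle point the optimised structure has 2.04 Å for C6-O8 and 1.29 Å for O1-H8 and 1.16 Å for O8-H8 at the transition state. Along the path O1-H8 and O8-H8 change together.

Lengths give positions, and bond orders give a way to follow each bond from start to finish. Charges are IAO charges and bond orders are Wiberg bond orders in the IAO basis, at B3LYP-D3(BJ)/def2-SVP. The structure carries a C6-O8 bond order of 0.31 at the transition state, an O1-H8 bond order of 0.39 and an O8-H8 bond order of 0.50. As for progress, on average the three forming and breaking bonds stand at 35% of their change in bond order, and C6-O8, O1-H8 and O8-H8 are about equally far along at the transition state. Where does that put the saddle point between the two ends? The saddle point is early.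

What actually moves at the top? The motion across it has a single imaginary frequency of 768i cm-1. Which atoms carry that motion? Of the stretching of the three forming and breaking bonds in the imaginary mode, O1-H8 makes up 56%. For the bond that breaks, of the stretching of the three forming and breaking bonds in the imaginary mode, O8-H8 makes up 42%. And the carbon end? Of the stretching of the three forming and breaking bonds in the imaginary mode, C6-O8 makes up 3%.

Now the height of the climb. Energies are given in electronic energy at ωB97M-V/def2-TZVP//B3LYP-D3(BJ)/def2-SVP in the gas phase and a barrier is counted from the complex of the two partners, unless something else is named. The climb comes out as a barrier of 10.5 kcal/mol above the complex of the two partners, in electronic energy at ωB97M-V/def2-TZVP//B3LYP-D3(BJ)/def2-SVP in the gas phase.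

What does it cost to bend each partner into the shape of the saddle point? The electronic distortion energy of partner A at B3LYP-D3(BJ)/def2-SVP in the gas phase, 15.9 kcal/mol, and that of partner B, 15.8 kcal/mol, are about the same. Set against that cost stands an electronic interaction energy of -39.8 kcal/mol between the two distorted partners at the transition state at B3LYP-D3(BJ)/def2-SVP in the gas phase.

And where does the step end? The path closes with a -24.7 kcal/mol reaction energy between the minima at the two ends of the path, in electronic energy at ωB97M-V/def2-TZVP//B3LYP-D3(BJ)/def2-SVP in the gas phase.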